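Question: which bonds change in the step `CC(=O)[C:1]#[N+:6][O-:3].C[C:8]#[CH:2]>>CC(=O)[c:1]1[n:6][o:3][cH:2][c:8]1C`, and what barrier does it carry?

An acetyl group sits on C1 of the nitrile oxide `CC(=O)[C:1]#[N+:6][O-:3]`; its carbonyl carbon is the neighbour of C1 and keeps its bonds as drawn. On the alkyne `[CH:2]#[C:8]C`, propyne, a methyl group sits on C8 and a hydrogen on C2. The step drawn here, read from left to right, is a 1,3-dipolar cycloaddition of a nitrile oxide to an alkyne.

In the nitrile oxide the reacting atoms run C1, N6, O3: C1 is joined to N6 by a triple bond, N6 carries the formal positive charge, and O3, bound to N6 by a single bond, carries the formal negative charge. The alkyne brings the triple bond C8-C2, and its two carbons take up the two ends of that chain. Two bonds form: C1-C8 joins the carbon bearing the acetyl group to the carbon bearing the methyl group, and O3-C2 joins the oxygen to the carbon bearing the hydrogen. No bond breaks as drawn. C1-N6 and C8-C2, each a triple bond in its reactant, become bonds of the new ring. At the saddle point C1, N6, O3, C2 and C8 form a ring of five reacting atoms.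

The product `CC(=O)[c:1]1[n:6][o:3][cH:2][c:8]1C` is an isoxazole, with a new ring of five atoms in which N6 and O3 stand side by side and no formal charge remains; C1 now bears the acetyl group, C8 the methyl group and C2 its hydrogen.

Both barriers are electronic energies in the gas phase, counted from the separated molecules, on geometries from B3LYP-D3(BJ)/def2-SVP. At M06-2X/def2-TZVP this step's barrier is 16.6 kcal/mol, at ωB97M-V/def2-TZVP 14.1 kcal/mol: a move by -2.5 kcal/mol. In its class, 107 steps computed alike, the same change comes to -2.9 kcal/mol in the median and to between -3.8 kcal/mol and -1.5 kcal/mol in eight of ten: this step lies inside that span. In eight of ten or more of these steps the class's median, added to the barrier at M06-2X/def2-TZVP, gave the barrier at ωB97M-V/def2-TZVP to within 1.4 kcal/mol: on a next step of the class computed alike allow for that much. For this step too the sum came within the allowance: 13.7 kcal/mol, 0.4 kcal/mol from its barrier at ωB97M-V/def2-TZVP.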